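Which groups sit on the reacting atoms? Take the drawing and look: `C[S@:7](=O)[O:5][CH2:3][C:9](c1ncco1)=[CH2:8]>>C[S@@:7](=O)([CH2:8][C:9](c1ncco1)=[CH2:3])=[O:5]`. As drawn, from left to right, this step is a [2,3] rearrangement of an allyl sulfinate to an allyl sulfone. Start at sulfur: S7 carries a methyl group, a doubly bonded oxygen and a single bond to O5. O5 is joined to C3, a methylene carbon, and C3 is joined to C9. And what does C9 bear? It bears an oxazole ring, attached through the ring carbon between the ring's nitrogen and oxygen, and a double bond to C8, a methylene end. Which bonds change? C3-O5 breaks and C8-S7 forms. C8-C9 drops to a single bond, C9-C3 rises to a double bond, and O5-S7 rises to a double bond. In the product, S7 carries two doubly bonded oxygens, the methyl group and C8, and C3 is the methylene end of the alkene. At the saddle point, the reacting atoms form a ring of five atoms: S7, O5, C3, C9 and C8. Barriers are told in electronic energy, at B3LYP-D3(BJ)/def2-SVP; nothing was optimised in a solvent model: the gas-phase geometries are kept, and the energy in such a model is computed on them as they are; every barrier is taken from the reactant at its lowest located minimum. For this step a barrier of 34.9 kcal/mol in the gas phase stands beside one of 33.2 kcal/mol in a conductor-like polarizable continuum model of toluene; the shift with the change of medium is -1.7 kcal/mol. Looking at all 96 counted steps of this class, a median shift of -1.7 kcal/mol is found, and a span of -2.4 kcal/mol to -1.4 kcal/mol for eight of ten; this step is one of the counted; it lies within that span. For a further step that belongs to this class, the barrier in the gas phase less 1.7 kcal/mol serves as the estimate of the one in the conductor-like model of toluene; the margin on that is 0.7 kcal/mol, the span's greatest distance from the median; no error of a continuum model is in that margin, only the spread of the shift. Put to this step, the rule gives 34.9 kcal/mol less 1.7 kcal/mol, or 33.2 kcal/mol: to the tenth the barrier computed in the conductor-like model of toluene; with nothing taken off the gap would be 1.7 kcal/mol.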